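`CC[C:1](/[CH:9]=[N:3]/c1ccc(OC)cc1)=[N+:5]=[N-:4]`

One bond has to be made, N3-N4, and none has to be broken outright. Take nothing on trust: read the step itself, `CC[C:1](/[CH:9]=[N:3]/c1ccc(OC)cc1)=[N+:5]=[N-:4]>>CC[c:1]1[cH:9][n:3](-c2ccc(OC)cc2)[n:4][n:5]1`. The step drawn here, read from left to right, is a ring closure of an alpha-diazoimine to a 1,2,3-triazole.

Start on the left. C1 carries the ethyl group and is joined to C9 and to N5. N5 bears the formal positive charge, and N4, at the open end of the chain, bears the formal negative one. C9 carries one hydrogen and is double-bonded to N3, and N3 carries the aryl ring with its methoxy group. N3 and N4 share no bond in this structure, so the chain is open. On the right the same atoms stand in a ring. That triazole is a five-membered ring. Its atoms run C1, C9, N3, N4, N5 and back to C1. The aryl ring stays on N3, and the ethyl group stays on C1.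

A sceptic reads the neighbouring bonds as well. In the drawn reactant C9-C1 is a single bond, and N3-C9 and N5-N4 are double bonds. Each of them lies in the new ring.

Now the terms of the count. Here the level is B3LYP-D3(BJ)/def2-SVP in the gas phase, energies are told in electronic energy and a barrier is measured from the minimum at the reactant end of the path, save where something else is named. Also, by bond order is meant the Wiberg bond order in the IAO basis.

N3-N4 is the bond to watch. What length, bond order and energy does it have on the climb? At 25% of the stretch of the path in which the bonds change, the electronic energy at B3LYP-D3(BJ)/def2-SVP in the gas phase is 6.8 kcal/mol above the minimum at the reactant end of the path, with N3-N4 at 2.35 Å (bond order 0.26). Where does the transition state lie? 29% of the stretch of the path in which the bonds change lies before the transition state. Early or late, then? Judged by how far the bond change has come at the transition state, 20% (under 40% early, over 60% late), the transition state is early; the per cent of the stretch says where it lies on the way, which is another measure. How high is it? The climb comes out as a barrier of 6.8 kcal/mol above the minimum at the reactant end of the path, in electronic energy at B3LYP-D3(BJ)/def2-SVP in the gas phase, beside a barrier of 9.0 kcal/mol above the minimum at the reactant end of the path, in electronic energy at ωB97M-V/def2-TZVP//B3LYP-D3(BJ)/def2-SVP in the gas phase. The path has a single stage.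

Past the transition state, N3 and N4 deserve a second look. What does N3-N4 show there? At 51% of the stretch of the path in which the bonds change, the electronic energy at B3LYP-D3(BJ)/def2-SVP in the gas phase is 5.7 kcal/mol above the minimum at the reactant end of the path, with N3-N4 at 2.04 Å (bond order 0.51). From the point at 51% of that stretch the energy has 27.0 kcal/mol yet to fall to the minimum at the product end of the path. The calculation gives a -21.3 kcal/mol reaction energy between the minima at the two ends of the path, in electronic energy at B3LYP-D3(BJ)/def2-SVP in the gas phase. Where does N3-N4 reach the middle of its change? N3-N4 reaches half of its change at 62% of the stretch of the path in which the bonds change.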